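`CO[C:7]1=[C:8](C=O)[C@H:5]2CC[C@@H:1]1[C:3]2=[O:9]>>CO[C:7]1=[CH:1]CC[CH:5]=[C:8]1C=O.[C-:3]#[O+:9]`

`CO[C:7]1=[C:8](C(C)C)[C@H:5]2CC[C@@H:1]1[C:3]2=[O:9]>>CO[C:7]1=[CH:1]CC[CH:5]=[C:8]1C(C)C.[C-:3]#[O+:9]`

Each of the two reactions drawn here, read from left to right, is a cheletropic loss of carbon monoxide from a cyclic ketone to a diene.

One group separates the formyl member from the isopropyl member: C8 carries a formyl group in the first and an isopropyl group in the second. The rest of the drawing is identical, so one account of the atoms serves both. Each reactant is a bicyclic ketone with seven ring atoms. C1 and C5 are the bridgeheads. Three bridges join them: C3 alone, which carries the carbonyl oxygen O9; the alkene pair C7 and C8; and two methylene carbons. C7 carries a methoxy group and has a double bond to C8. Two bonds break, C5-C3 and C1-C3, and both belong to the ketone carbon C3. No bond forms between atoms that started apart. Within the ring, C5-C8 rises to a double bond, C7-C1 rises to a double bond, and C8-C7 drops to a single bond; outside it, C3-O9 rises to a triple bond. The varied group stands on C8, an atom that keeps all its neighbours and is directly bonded to C5, one end of a breaking bond. The products are carbon monoxide, made of C3 and O9, and a six-membered ring diene with the methoxy group on C7 and the varied group on C8.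

The kind of energy and the medium stay the same throughout: electronic energy, in the gas phase; for either member a barrier is the height above the reactant at its lowest located minimum; one set of geometries, from B3LYP-D3(BJ)/def2-SVP, serves both levels; no lower barrier is named where the two lie within 1.0 kcal/mol.

The barriers at B3LYP-D3(BJ)/def2-SVP are 35.2 kcal/mol for the formyl member and 33.7 kcal/mol for the isopropyl member: the two lie 1.5 kcal/mol apart, and the isopropyl member has the lower barrier.

For the formyl member the barrier at ωB97M-V/def2-TZVP is 36.8 kcal/mol, for the isopropyl member it is 37.5 kcal/mol; with 0.7 kcal/mol between the two, the barriers are too close to call.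

From B3LYP-D3(BJ)/def2-SVP to ωB97M-V/def2-TZVP the formyl member's barrier moves by +1.6 kcal/mol and the isopropyl member's by +3.8 kcal/mol; with its sign, as the isopropyl member's barrier less the formyl member's, the gap reads -1.5 kcal/mol and then +0.7 kcal/mol: a move of 2.2 kcal/mol.

Over 320 counted pairs, made of 264 reactions of this class, a gap moves by 0.4 kcal/mol in the median where a barrier moves by 2.5 kcal/mol (sizes alone), and by 0.8 kcal/mol or less in eight pairs of ten; counted over the 131 pairs whose gap is called at B3LYP-D3(BJ)/def2-SVP: the same order at ωB97M-V/def2-TZVP in 107, the other order in none, too close to call in 24; the count takes in this pair too.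

Should a further pair of this class come up, carry the gap over from B3LYP-D3(BJ)/def2-SVP to ωB97M-V/def2-TZVP unchanged and allow 0.8 kcal/mol, which covers eight cases of ten; the barriers themselves move at least twice as far: 2.5 kcal/mol in the median against 0.4 kcal/mol; these numbers leave aside how near either level comes to the truth.

Worked on this pair: a move of 2.2 kcal/mol, beyond the allowance of 0.8 kcal/mol; and the order that is called at B3LYP-D3(BJ)/def2-SVP cannot be called at ωB97M-V/def2-TZVP.

How often such an estimate holds was counted on some computed cases of the class; for further cases it may hold less often.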